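The structures come first: `C[N:4](O)[CH:9](N)[C:6](C)(O)[CH3:2]>>C[N:4](O)[C:6](C)(O)[CH:9](N)[CH3:2]`. To the forecaster, the methyl group C2 and the nitrogen N4 would trade places across the bond that joins C6 and C9, in a single double shift. What do the drawings settle? C6 carries C2, another methyl group and a hydroxyl group, while C9 carries an amino group and N4, which itself bears a methyl group and a hydroxyl group. C6-C2 breaks and C9-N4 breaks; C9-C2 forms and C6-N4 forms. The reacting atoms make a ring of four atoms at the transition state.

Everything else has to be argued or computed. The forecaster reasoned that both groups would have to bridge the same bond at once. It argued that no charge and no leaving group would be there to ease this, and that two sigma bonds would have to be stretched together, one of them a carbon-carbon bond. The forecaster judged that the hydroxyl on C6 and the amino group on C9 could lend some help, and that the lone pair on N4 should ease the bridging of that nitrogen. The migrating methyl group was still expected to cost a lot, and the forecaster concluded with a figure for the barrier from these costs. Reactant and product should lie close in stability, the forecaster thought, mistakenly picturing one carbon exchanging a nitrogen for an oxygen among its neighbours, when in fact C9 exchanges a nitrogen for a carbon and C6 does the reverse. An even exchange and a symmetric bridge should then put the transition state near the midpoint. The two bonds at N4 were expected to be long and almost equal there, the forming one slightly longer.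

Before any height can be trusted, its terms have to be fixed: unless something else is named, an energy here is an electronic energy at ωB97M-V/def2-TZVP on geometries from B3LYP-D3(BJ)/def2-SVP in the gas phase, and a barrier is counted from the minimum at the reactant end of the path. How high is the pass? The calculation gives a 99.8 kcal/mol barrier in electronic energy above the minimum at the reactant end of the path at ωB97M-V/def2-TZVP//B3LYP-D3(BJ)/def2-SVP in the gas phase. The blind forecast of 57.0 kcal/mol for the barrier in electronic energy above the minimum at the reactant end of the path at ωB97M-V/def2-TZVP//B3LYP-D3(BJ)/def2-SVP in the gas phase was 42.8 kcal/mol too low. And what does the step pay back? Its balance comes to a -5.3 kcal/mol reaction energy in electronic energy between the minima at the two ends of the path at ωB97M-V/def2-TZVP//B3LYP-D3(BJ)/def2-SVP in the gas phase. At this level, the product lies further below the reactant than the forecast of close stability suggested.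

Next, what has to be known about the nitrogen's new partner? The two reference points for that bond are C6-N4 at 1.49 Å at the product end of the path and C6-N4 at 2.41 Å at the transition state. The forecast of 2.05 Å for C6-N4 was 0.36 Å too short. And the partner it leaves? The optimised structures hold C9-N4 at 1.48 Å at the reactant end of the path and then C9-N4 at 2.55 Å at the transition state. The forecast of 2.00 Å for C9-N4 was 0.55 Å too short. The methyl group has its own two distances at the saddle point: C9-C2 at 2.14 Å and C6-C2 at 2.06 Å.

Distances need a second measure beside them, one that asks how far each bond has changed: the bond orders are of Wiberg's kind, in the IAO basis and the charges are IAO charges, at B3LYP-D3(BJ)/def2-SVP. The bond order of C6-N4 at the transition state, 0.18, is smaller than that of C9-C2, 0.32, and the bond order of C9-N4 at the transition state, 0.04, is smaller than that of C6-C2, 0.40. What of the nitrogen's charge over this stretch of the path? The calculation sets N4 with a charge of -0.09 e at the reactant end of the path beside N4 with a charge of -0.44 e at the transition state. Now the progress of each bond. Of the breaking pair, C9-N4 stands at 97% of its change in bond order and C6-C2 stands at 60% of its change in bond order. Of the forming pair, C9-C2 stands at 31% of its change in bond order and C6-N4 stands at 16% of its change in bond order. On average the four forming and breaking bonds stand at 51% of their change in bond order. One question is left, the position of the saddle point along the path: the blind forecast that the transition state would be central holds: this is a central transition state.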